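A: Start with the ketone `C[C:5](=[O:9])[C@H:8]([SiH3:7])C1OCCO1`. C8 carries the silyl group and the 1,3-dioxolan-2-yl group, and it is bonded to the carbonyl carbon C5. C5 carries a methyl group and the oxygen O9.

B: And where does the silyl group go?

A: The reaction as drawn is `C[C:5](=[O:9])[C@@H:8](C1OCCO1)[SiH3:7]>>C/[C:5]([O:9][SiH3:7])=[CH:8]\C1OCCO1`. The silicon Si7 moves from carbon to oxygen in one step. The new bond Si7-O9 forms and Si7-C8 breaks. C8-C5 rises to a double bond and C5-O9 drops to a single bond. The product `C/[C:5](=[CH:8]\C1OCCO1)[O:9][SiH3:7]` has the silyl group on O9, and the dioxolane ring stays on C8.

B: Does that hold for all five members?

A: All five share these atoms and these bond changes. The methyl group on C5 and the silyl group are the same throughout. The one thing that varies is the group on C8.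

B: Then go through that group, member by member.

A: In the 1,3-dioxolan-2-yl member, the atom on C8 is a ring carbon with an oxygen on each side. The tert-butyl member `C[C:5](=[O:9])[C@@H:8]([SiH3:7])C(C)(C)C` has a quaternary carbon on C8, and that carbon carries three methyl groups. These two share a branched carbon directly on the reacting centre. The (trimethylsilyl)methyl member `C[C:5](=[O:9])[C@@H:8]([SiH3:7])C[Si](C)(C)C` has a methylene on C8, and behind it a second silicon with three methyl groups. The (methoxycarbonyl)methyl member `COC(=O)C[C@@H:8]([SiH3:7])[C:5](C)=[O:9]` also has a methylene on C8, and behind it the ester group. These two share that methylene link. The 4-pyridyl member `C[C:5](=[O:9])[C@H:8]([SiH3:7])c1ccncc1` stands alone, with a ring carbon of a pyridine bonded to C8. That ring has six atoms, and its nitrogen lies opposite the point of attachment.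

B: What would one expect from the drawings alone?

A: The forecaster reasoned that C8 would take on carbanion-like charge as the silyl group left. It reasoned that groups able to stabilize negative charge should lower the barrier. Donating groups should raise it. The forecaster expected that the 4-pyridyl member would have the lowest barrier, because its ring nitrogen would pull electrons and its ring would conjugate with the new double bond. The forecaster judged that the 1,3-dioxolan-2-yl member would come second, because its two oxygens should pull on the charge through the bonds. It reasoned that the (methoxycarbonyl)methyl member would come third, because the methylene would weaken the pull of the ester. It expected that the (trimethylsilyl)methyl member would come fourth, because its silicon would do little for a negative centre. The forecaster expected that the tert-butyl member would have the highest barrier, because it should be the strongest donor and would sit directly on C8.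

B: Then let us go to the energies. What do they rest on?

A: The level is ωB97M-V/def2-TZVP//B3LYP-D3(BJ)/def2-SVP in the gas phase and the energies are given in electronic energy, unless something else is named; a barrier is counted from the reactant at its lowest located minimum.

B: How do the five barriers line up?

A: On their order, the blind forecast that the barriers would rise in the order the 4-pyridyl member, the 1,3-dioxolan-2-yl member, the (methoxycarbonyl)methyl member, the (trimethylsilyl)methyl member and the tert-butyl member does not hold: in rising order of the barrier in electronic energy above the reactant at its lowest located minimum at ωB97M-V/def2-TZVP//B3LYP-D3(BJ)/def2-SVP in the gas phase: the 4-pyridyl member, 23.7 kcal/mol; the tert-butyl member, 25.3 kcal/mol, and the (trimethylsilyl)methyl member, 25.8 kcal/mol, about the same; the 1,3-dioxolan-2-yl member, 27.1 kcal/mol; the (methoxycarbonyl)methyl member, 28.4 kcal/mol.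

B: How wide is the series?

A: The five members cover a range of 4.7 kcal/mol between the lowest and the highest value of the barrier in electronic energy above the reactant at its lowest located minimum at ωB97M-V/def2-TZVP//B3LYP-D3(BJ)/def2-SVP in the gas phase in the series.

B: Now the reaction energies.

A: In rising order of the reaction energy in electronic energy between the separate, relaxed molecules of the two sides at ωB97M-V/def2-TZVP//B3LYP-D3(BJ)/def2-SVP in the gas phase: the 4-pyridyl member, -9.7 kcal/mol, and the (trimethylsilyl)methyl member, -9.0 kcal/mol, about the same; the tert-butyl member, -7.0 kcal/mol; the 1,3-dioxolan-2-yl member, -5.4 kcal/mol, and the (methoxycarbonyl)methyl member, -5.3 kcal/mol, about the same.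

B: Does the reaction energy go along with the barrier here?

A: Among the five members, in every pair that differs in both, the lower barrier in electronic energy above the reactant at its lowest located minimum at ωB97M-V/def2-TZVP//B3LYP-D3(BJ)/def2-SVP in the gas phase goes with the lower reaction energy between the separate, relaxed molecules of the two sides; in two further pairs the barrier differs though the reaction energy does not.

B: Turn to the transition state. What are the charges and bond orders based on?

A: The bond orders are of Wiberg's kind, in the IAO basis and the charges are IAO charges, at B3LYP-D3(BJ)/def2-SVP. On position along the path, the transition state is central in all five members.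

B: What are the two bonds to Si7 doing there?

A: The optimised saddle point of the dioxolane compound shows lengths of 1.91 Å for Si7-O9 and 2.26 Å for Si7-C8 at the transition state of the 1,3-dioxolan-2-yl member. Its tert-butyl counterpart shows lengths of 1.91 Å for Si7-O9 and 2.25 Å for Si7-C8 at the transition state of the tert-butyl member. The two members with the methylene link have lengths of 1.92 Å for Si7-O9 and 2.24 Å for Si7-C8 at the transition state of the (trimethylsilyl)methyl member and lengths of 1.92 Å for Si7-O9 and 2.25 Å for Si7-C8 at the transition state of the (methoxycarbonyl)methyl member. The pyridine compound has lengths of 1.95 Å for Si7-O9 and 2.25 Å for Si7-C8 at the transition state of the 4-pyridyl member, and for that one Si7-C8 and Si7-O9 are about equally far along at the transition state of the 4-pyridyl member.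

B: And C8, the carbon that the silyl group leaves?

A: In rising order of the charge on C8 at the transition state: the 1,3-dioxolan-2-yl member, -0.42 e; the 4-pyridyl member, -0.37 e, and the (methoxycarbonyl)methyl member, -0.36 e, and the tert-butyl member, -0.36 e, and the (trimethylsilyl)methyl member, -0.35 e, about the same.

B: What about Si7 and O9, the atoms that end up bonded to each other?

A: For silicon, the calculation has 0.74 e on Si7 at the transition state of the 1,3-dioxolan-2-yl member, 0.74 e on Si7 at the transition state of the tert-butyl member and 0.74 e on Si7 at the transition state of the (trimethylsilyl)methyl member. The remaining two have 0.75 e on Si7 at the transition state of the (methoxycarbonyl)methyl member and 0.75 e on Si7 at the transition state of the 4-pyridyl member. For oxygen, the same transition states show -0.48 e on O9 at the transition state of the 1,3-dioxolan-2-yl member, -0.50 e on O9 at the transition state of the tert-butyl member and -0.50 e on O9 at the transition state of the (trimethylsilyl)methyl member. The remaining two carry -0.49 e on O9 at the transition state of the (methoxycarbonyl)methyl member and -0.48 e on O9 at the transition state of the 4-pyridyl member.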